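`c1cncc([C@@H:4]([CH:6]=[CH2:5])[S:1][C:8]#[N:2])c1`

C4 carries a pyridine ring, a vinyl group built from C6 and C5, and the sulfur S1. S1 is bonded in turn to the cyano group, made of C8 and N2. C5 is the methylene end of the vinyl group, and N2 is the terminal atom of the cyano group.

The reaction as drawn is `c1cncc([C@@H:4]([CH:6]=[CH2:5])[S:1][C:8]#[N:2])c1>>c1cncc(/[CH:4]=[CH:6]\[CH2:5][N:2]=[C:8]=[S:1])c1`.

As drawn, from left to right, this step is a [3,3]-sigmatropic rearrangement of an allylic cyanate or thiocyanate to an isocyanate or isothiocyanate.

N2-C5 forms and S1-C4 breaks in the same step. C6-C5 drops to a single bond and C4-C6 rises to a double bond, while N2-C8 drops from a triple to a double bond and S1-C8 rises to a double bond. The reacting atoms S1, C8, N2, C5, C6 and C4 form a ring of six atoms at the transition state.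

The forecaster reasoned that no intermediate would be plausible and expected a single stage through one transition state. The forecaster thought that the pyridine ring would let C4 carry partial positive and radical character as S1-C4 stretched. It reasoned that S1-C4 should change before N2-C5. The forecaster assumed that N2-C5 would form late because C5 was unsubstituted and the nitrogen end was linear.

The forecaster judged that the exothermic step and the aryl group would push the transition state toward the reactant side. The forecaster argued that the large degree of bond breaking would keep it from being truly early. It concluded that the transition state would be central. The forecaster inferred that the aryl group on C4 would lower the barrier.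

The path comes next, from the reactant end onward. Energies are given in electronic energy at B3LYP-D3(BJ)/def2-SVP in the gas phase and a barrier is counted from the minimum at the reactant end of the path, unless something else is named. Bond orders are Wiberg bond orders in the IAO basis.

Where do S1-C4 and N2-C5 stand in the stretch in which the bonds change? At 50% of the stretch of the path in which the bonds change, the electronic energy at B3LYP-D3(BJ)/def2-SVP in the gas phase is 15.1 kcal/mol above the minimum at the reactant end of the path, with N2-C5 at 2.32 Å (bond order 0.20), S1-C4 at 2.64 Å (0.31).

Where does the transition state lie? The transition state lies at 54% of the stretch of the path in which the bonds change. The blind forecast that the transition state would be central holds: the two forming and breaking bonds have made 48% of their change in bond order at the transition state, on average: by that measure (under 40% early, over 60% late) it is central; where it lies on the way, in per cent of the stretch, is another measure.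

How high is the climb? One answer is a 25.5 kcal/mol barrier in electronic energy above the minimum at the reactant end of the path at ωB97M-V/def2-TZVP//B3LYP-D3(BJ)/def2-SVP in the gas phase. The path's own answer is a 15.2 kcal/mol barrier in electronic energy above the minimum at the reactant end of the path at B3LYP-D3(BJ)/def2-SVP in the gas phase. The blind forecast of 22.0 kcal/mol for the barrier in electronic energy above the minimum at the reactant end of the path at B3LYP-D3(BJ)/def2-SVP in the gas phase turned out 6.8 kcal/mol too high.

Do the two bonds change together or one after the other? The blind forecast that S1-C4 would change before N2-C5 along the path holds: along the path N2-C5 lags behind S1-C4. S1-C4 is half changed at 36% of the stretch of the path in which the bonds change, and N2-C5 is half changed at 71% of that stretch.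

Does the path pass through one stage or through several? The blind forecast that the path would run in one stage holds: the path runs in one stage.

Back to N2-C5 and S1-C4 at the next point: at 75% of the stretch of the path in which the bonds change, the electronic energy at B3LYP-D3(BJ)/def2-SVP in the gas phase is 10.8 kcal/mol above the minimum at the reactant end of the path, with N2-C5 at 1.87 Å (bond order 0.57), S1-C4 at 2.87 Å (0.10).

Then at 75% of that stretch the path is not yet at its end: the energy there lies 25.5 kcal/mol above the minimum at the product end of the path. The calculation gives a -14.7 kcal/mol reaction energy in electronic energy between the minima at the two ends of the path at B3LYP-D3(BJ)/def2-SVP in the gas phase. With the geometries unchanged, a better level, ωB97M-V/def2-TZVP, gives this step a reaction energy of -6.1 kcal/mol.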